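`C[CH:4]=O.CO/C(C)=[N:7]\[H]`
`C[CH:4]=[O:2].[H]/N=[C:9](/C)[O:5]C`

Two sets of bonds are in play between the same two reactants. In channel 1, N7-C4 forms and H7-H4 forms, while C4-H4 breaks and N7-H7 breaks. In channel 2, O5-C4 forms and C9-O2 forms, while C9-O5 breaks.

The reactants are acetaldehyde, `CC=O`, and a methyl imidate, `[H]/N=C(/C)OC`. Written out with labels, channel 1 is `C[CH:4]=O.CO/C(C)=[N:7]\[H]>>CO/C(C)=[N:7]/[C:4](C)=O.[H][H]`. The imidate nitrogen N7 gives up its hydrogen H7, the aldehyde carbon C4 gives up its hydrogen H4, and the two hydrogens appear in the product as dihydrogen beside the acylated imidate `CO/C(C)=N/C(C)=O`. Channel 2 is `C[CH:4]=[O:2].[H]/N=[C:9](/C)[O:5]C>>[H]/N=[C:9](/C)[O:2][CH:4](C)[O:5]C`. Here the aldehyde carbon and oxygen, C4 and O2, sit in the product between the methoxy oxygen O5 and the imidate carbon C9, and a single molecule results, `[H]/N=C(/C)OC(C)OC`. The nitrogen keeps its hydrogen in this channel.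

In each channel the reacting atoms form a ring of four atoms at the transition state. What does each ring look like, how far has each bond changed there, and how high is each barrier?

I take channel 1 as a start. Its geometry shows H7-H4 at 1.22 Å and N7-C4 at 1.53 Å and C4-H4 at 1.80 Å and N7-H7 at 1.15 Å at the transition state of channel 1. For the shares of change that come next, by bond order is meant the Wiberg bond order in the IAO basis, at B3LYP-D3(BJ)/def2-SVP on the data set's geometries. On the two bonds at carbon: N7-C4 has made 74% of its change in bond order at the transition state of channel 1, and C4-H4 has made 71% of its change in bond order. On the two bonds at H7: N7-H7 has made 36% of its change in bond order, and H7-H4 has made 26% of its change in bond order. Setting the bonds at carbon against the new bond between the hydrogens: N7-C4 is further along than H7-H4 at the transition state of channel 1, and at the transition state of channel 1, H7-H4 is less advanced than C4-H4. Against the bond from nitrogen to hydrogen: at the transition state of channel 1, N7-C4 is further along than N7-H7, and C4-H4 is further along than N7-H7 at the transition state of channel 1.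

Now channel 2. The optimised saddle point has O5-C4 at 1.65 Å and C9-O2 at 1.99 Å and C9-O5 at 1.78 Å at the transition state of channel 2. How do the two new bonds to oxygen compare in length? In the calculation, O5-C4 at the transition state of channel 2, 1.65 Å, is shorter than C9-O2, 1.99 Å. Around C9, where one oxygen replaces the other, C9-O2 at the transition state of channel 2, 1.99 Å, is longer than C9-O5, 1.78 Å. In shares of change, O5-C4 has made 62% of its change in bond order at the transition state of channel 2, and C9-O5 has made 55% of its change in bond order. For the remaining bond, C9-O2 has made 28% of its change in bond order. Side by side: O5-C4 is further along than C9-O2 at the transition state of channel 2, and at the transition state of channel 2, C9-O5 is further along than C9-O2.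

Where does each saddle point stand between its two sides? As computed, the transition state is central in both channels.

Next the energies, and a word on conventions: barriers are counted from the separate reactants, each as the data set optimised it on its own; unless something else is named they are given in electronic energy, in the gas phase, at B3LYP-D3/TZVP. The energies are the RGD1 data set's own, at B3LYP-D3/TZVP; the set assigned each saddle point to its reaction with a trained classifier and reports no path followed from any of them at a DFT level; bond orders and charges are ours, at B3LYP-D3(BJ)/def2-SVP on the data set's geometries.

What does each channel return overall? For the two product sides, the reaction energy in electronic energy at B3LYP-D3/TZVP in the gas phase (between the molecules of the two sides, each as the data set optimised it on its own) on channel 2, -10.1 kcal/mol, is lower than that on channel 1, 0.4 kcal/mol.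

How high are the two barriers? By the computed energies, going from channel 1 to channel 2 lowers the barrier in electronic energy at B3LYP-D3/TZVP in the gas phase (above the separate reactants, each as the data set optimised it on its own) by 18.4 kcal/mol, from 64.7 kcal/mol to 46.3 kcal/mol. No winner is named among these channels: the data set holds further channels from this reactant that are not told here.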